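Start from the drawings. The azide is `COC[N:5]=[N+:3]=[N-:7]`: the methoxymethyl group sits on N5, N3 is the central nitrogen, and N7 is the terminal nitrogen with nothing on it. The alkyne is `COC(=O)C[C:4]#[CH:6]`: C4 carries a methylene, that methylene carries the ester group, and C6 is the terminal carbon with its one hydrogen. One end of each molecule bears a group and the other end is bare, and the triple bond can meet the azide in two orientations.

Each orientation has a name. In the substituted carbon at substituted nitrogen path, drawn as `COC[N:5]=[N+:3]=[N-:7].COC(=O)C[C:4]#[CH:6]>>COC[n:5]1[n:3][n:7][cH:6][c:4]1CC(=O)OC`, N5-C4 forms and N7-C6 forms, and the product is `COCn1nncc1CC(=O)OC`. In the substituted carbon at terminal nitrogen path, drawn as `COC[N:5]=[N+:3]=[N-:7].COC(=O)C[C:4]#[CH:6]>>COC[n:5]1[n:3][n:7][c:4](CC(=O)OC)[cH:6]1`, N5-C6 forms and N7-C4 forms, and the product is `COC[n:5]1[cH:6][c:4](CC(=O)OC)[n:7][n:3]1`. Both products hold a five-membered ring of three nitrogens and two carbons. In the one ring, N5 and C4 are directly bonded, and the methoxymethyl group and the ester-bearing methylene stand on neighbouring ring atoms. In the other ring, C6 stands between N5 and C4, and the two groups sit on ring atoms that share no bond.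

The forecaster reasoned that the saturated carbon would insulate the ester group from the triple bond. It thought that the alkyne would behave nearly like a plain alkyl-substituted one. The forecaster judged that the azide would be an ordinary alkyl azide too, and that the pair would carry no real electronic bias. It reasoned that the remote ester would pull in neither direction. The forecaster expected that the two groups would get in each other's way on neighbouring ring atoms, and that this would count for more than anything else. The forecaster expected that the substituted carbon at terminal nitrogen path would have the lower barrier.

Unless the sentence names something else, read every energy as electronic energy at ωB97M-V/def2-TZVP on geometries from B3LYP-D3(BJ)/def2-SVP in the gas phase and every barrier as measured from the separated molecules. On the two barriers, the blind forecast that the substituted carbon at terminal nitrogen path would have the lower barrier does not hold: the barrier in electronic energy above the separated molecules at ωB97M-V/def2-TZVP//B3LYP-D3(BJ)/def2-SVP in the gas phase on the substituted carbon at terminal nitrogen path, 18.0 kcal/mol, and that on the substituted carbon at substituted nitrogen path, 17.1 kcal/mol, are about the same.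

With the heights in hand, go back to the transition states and look at the bonds. Charges are IAO charges and bond orders are Wiberg bond orders in the IAO basis, at B3LYP-D3(BJ)/def2-SVP. Take the pairing of C4 with N5 and C6 with N7: N5-C4 has covered 21% of the way to its product bond order at the transition state of the substituted carbon at substituted nitrogen path, and N7-C6 has covered 25% of the way to its product bond order. N7-C6 and N5-C4 are about equally far along at the transition state of the substituted carbon at substituted nitrogen path. Now the other pairing, C6 with N5 and C4 with N7: N5-C6 has covered 24% of the way to its product bond order at the transition state of the substituted carbon at terminal nitrogen path, and N7-C4 has covered 22% of the way to its product bond order. At the transition state of the substituted carbon at terminal nitrogen path, N5-C6 and N7-C4 are about equally far along. For the place of the transition state, the transition state is early in both paths.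

Back to the two heights, which need one plain line in these notes. The barrier in electronic energy above the separated molecules at ωB97M-V/def2-TZVP//B3LYP-D3(BJ)/def2-SVP in the gas phase of the substituted carbon at substituted nitrogen path and that of the substituted carbon at terminal nitrogen path lie 0.9 kcal/mol apart, which counts as about the same. Here the substituted carbon at substituted nitrogen path and the substituted carbon at terminal nitrogen path lie too close to name a winner.

What do the reacting atoms carry at the two transition states? Start with the azide ends. For N5, the charge on N5 at the transition state of the substituted carbon at terminal nitrogen path, -0.22 e, is more positive than that at the transition state of the substituted carbon at substituted nitrogen path, -0.25 e. For N7, the charge on N7 at the transition state of the substituted carbon at terminal nitrogen path, -0.16 e, and that at the transition state of the substituted carbon at substituted nitrogen path, -0.15 e, are about the same. The alkyne carbons come next. With C4 at N5, the calculation shows a charge of -0.01 e on C4 at the transition state of the substituted carbon at substituted nitrogen path and a charge of -0.22 e on C6. With C4 at N7, the pair reads a charge of -0.19 e on C6 at the transition state of the substituted carbon at terminal nitrogen path and a charge of -0.04 e on C4.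

Then the two products, set against the starting molecules. The reaction energy in electronic energy between the separate, relaxed molecules of the two sides at ωB97M-V/def2-TZVP//B3LYP-D3(BJ)/def2-SVP in the gas phase on the substituted carbon at terminal nitrogen path, -77.3 kcal/mol, and that on the substituted carbon at substituted nitrogen path, -77.4 kcal/mol, are about the same. A last entry for these notes puts the two barriers side by side once more: the barrier in electronic energy above the separated molecules at B3LYP-D3(BJ)/def2-SVP in the gas phase on the substituted carbon at substituted nitrogen path, 10.5 kcal/mol, is lower than that on the substituted carbon at terminal nitrogen path, 11.8 kcal/mol.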